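Student: How far does the barrier of this step move between the two kinds of calculation, and what do I allow for on the next step of its class?

Tutor: Let us begin with the drawing, and with which groups sit on or next to the reacting atoms: `N#Cc1cccc([C:2](=[CH2:3])[N-:1][N+:5]#[C:8]c2ccccc2)c1>>N#Cc1cccc([C:2]2=[N:1][N:5]=[C:8](c3ccccc3)[CH2:3]2)c1`. The step drawn here, read from left to right, is a 1,5-electrocyclisation of an N-vinyl nitrile imine.

Read the reactant from its open end. C3 is a terminal methylene carbon with two hydrogens, doubly bonded to C2. C2 carries a benzene ring with a cyano group in the meta position, and it is also bonded to N1. N1 has a formal negative charge and two neighbours, C2 and N5. N5 has a formal positive charge and is triply bonded to C8. C8 has two neighbours, N5 and an unsubstituted phenyl group. So the atoms C3, C2, N1, N5 and C8 form an open chain of five, with a carbon at each end. The cyano group and the phenyl group stand unchanged on both sides of the arrow.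

Now the changes, bond by bond. The two ends of the chain join: C8-C3 forms, and it is the one new bond of the step. C2-C3 drops to a single bond. N1-C2 rises to a double bond. C8-N5 drops from a triple to a double bond. The bond between the two nitrogens is single on both sides of the arrow.

What is new in the product is a five-membered ring of three carbons and two adjacent nitrogens, and it carries no formal charges. Its methylene carbon keeps both hydrogens, and each ring carbon beside it keeps its benzene ring.

The geometries come from B3LYP-D3(BJ)/def2-SVP; the barriers, electronic energies in the gas phase, count from the reactant at its lowest located minimum.

This step's barrier is 16.5 kcal/mol at B3LYP-D3(BJ)/def2-SVP and 15.4 kcal/mol at B3LYP-D3(BJ)/def2-TZVP: it moves by -1.1 kcal/mol.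

In its class, 99 steps computed alike, the same change comes to -1.2 kcal/mol in the median and to between -1.5 kcal/mol and -0.8 kcal/mol in eight of ten: this step lies inside that span.

What to allow for on a next step of this class computed alike: 0.4 kcal/mol around the barrier at B3LYP-D3(BJ)/def2-SVP with the class's median added, as in eight of ten or more of these steps.

For this step too the sum came within the allowance: 15.3 kcal/mol, 0.1 kcal/mol from its barrier at B3LYP-D3(BJ)/def2-TZVP; taken as it is, the barrier at B3LYP-D3(BJ)/def2-SVP misses that at B3LYP-D3(BJ)/def2-TZVP by 1.1 kcal/mol; this step is itself among the 99 steps counted.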